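Question: for the addition of `[NH2:4][N:3]=O` across the imine `[CH2:9]=[N:1]C`, how high is the barrier at each level of theory applied to it?

Answer. The bonds to be made are C9-N4 and N1-N3, both new bonds. N4-N3 breaks, and C9-N1 drops to a single bond. In the labelled reaction `C[N:1]=[CH2:9].O=[N:3][NH2:4]>>C[N:1]([N:3]=O)[CH2:9][NH2:4]` the amino nitrogen N4 ends up on the methylene carbon C9, and the nitroso nitrogen N3 ends up on the imine nitrogen N1, which keeps its methyl group. The product is `C[N:1]([CH2:9][NH2:4])[N:3]=O`. The two reactants thus exchange partners among N1, C9, N4 and N3, and at the saddle point these reacting atoms form a ring of four atoms. The saddle point and the minima on both sides were optimised at B3LYP-D3(BJ)/def2-SVP in the gas phase; each other level is a single point on those structures.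

What remains open is this. How high is the barrier at the level of the geometry? What do the other two levels make of it? What is the part of the dispersion term?

A convention is needed for the energies: energies are given in electronic energy at B3LYP-D3(BJ)/def2-SVP in the gas phase, unless something else is named, and a barrier is counted from the separated molecules.

Now the barriers, taken level by level: keeping the structures of the saddle point and of the minima on both sides as B3LYP-D3(BJ)/def2-SVP gave them, the barrier in electronic energy above the separated molecules in the gas phase is 40.3 kcal/mol at B3LYP-D3(BJ)/def2-SVP, 44.8 kcal/mol at B3LYP/def2-SVP and 50.0 kcal/mol at M06-2X/def2-TZVP.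

As for the dispersion term, at B3LYP-D3(BJ)/def2-SVP, in electronic energy, the D3(BJ) dispersion term lowers the barrier, counted from the separated molecules, by 4.4 kcal/mol.

Against the geometry's own level, going from B3LYP-D3(BJ)/def2-SVP to M06-2X/def2-TZVP//B3LYP-D3(BJ)/def2-SVP, in electronic energy in the gas phase, raises the barrier, counted from the separated molecules, by 9.6 kcal/mol.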